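How high is the barrier when the saturated ring of this carbamate gives up its starting shape? The molecule to read is `O=S([N:4]1[C@@H:5]([CH2:7]OC(N2CCN(C3CCCCC3)CC2)=O)[CH2:6][CH2:2][CH2:3][C@H:1]1[c:8]1c(cccc1)F)(=O)c1ccc(Cl)cc1`. The moving part is the ring C5-C6-C2-C3-C1-N4, closed by the bond from N4 back to C5. The step is a piperidine ring passing out of its chair. N4 carries a chlorophenyl sulfonyl group, C1 carries the fluorophenyl ring through C8, and C5 carries the methylene C7, whose oxygen leads to a carbamate joined to a piperazine with a cyclohexyl ring on its far nitrogen. The origin of the energies and coordinates is OrbMol v2, a neural network potential. In the chair, C7 on C5 is equatorial and C8 on C1 is equatorial.

The forecaster began at N4, judging that the strongly electron-withdrawing aryl sulfonyl group flattened that nitrogen, though less than in an amide. With both substituents near the mean plane of the ring and flanking the sulfonyl group, the start looked like a crowded chair, the fluorophenyl ring and C7 pressing against the sulfonyl oxygens and the chlorophenyl ring. The forecaster then took a plain ring of this kind as the yardstick and reasoned that twisting about the bonds next to N4 would carry C7 and C8 out of the sulfonyl plane and release part of that strain on the way up. The torsional cost at the C2, C3 and C6 end seemed ordinary, and the nearly flat nitrogen seemed to make distortion around N4 a little cheaper. On those grounds the forecaster settled on a barrier below that of the plain ring and a twist-boat only a little above the start, helped perhaps by contact between the aryl rings and weak attractions to fluorine. The distant carbamate and cyclohexyl piperazine were taken to follow along, with gas-phase folding as a possible source of noise.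

The ring starts as a chair and finishes as a boat-like form. The ring's puckering amplitude moves from 0.60 Å through 0.59 Å in the transition structure to 0.77 Å. The sum of the three bond angles at N4 reads 345° in the transition state, against about 345° in the chair and about 345° in the boat-like form. The measure is gas-phase electronic energy, from the starting form. The path crosses a barrier of 8.7 kcal/mol. The path started from one starting conformer. The guess for the barrier, 7.5 kcal/mol, lay 1.2 kcal/mol too low. Counted from the start, the final form is 5.5 kcal/mol higher. On the end minus the start the forecaster offered 2.0 kcal/mol, which is 3.5 kcal/mol too low. The potential stands in for ωB97M-V in def2-TZVPD. The boat-like form is held by a return barrier of 3.2 kcal/mol. This is the first leg of a ring inversion; the way on to the other chair was not computed.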